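A: Begin at the reactant end, with every bond still as drawn in `[H]/[O+:6]=[C-:1]/[C:2](=C)/[C:8](N)=N/C`. C1 is a carbon with a formal negative charge, doubly bonded to the protonated oxygen O6, which carries the formal positive charge. C1 is also joined to C2. C2 holds a terminal methylene group by a double bond and holds C8, the amidine carbon with its amino group and its methylated imine nitrogen.

B: And the product end?

A: `C=[C:2]=[C:1]([OH:6])/[C:8](N)=N/C`. There C8 is attached to C1. The formal charges are gone, O6 is a plain hydroxyl oxygen, and C2 is the middle carbon of an allene.

B: Then the amidine group moves from one carbon to its neighbour. Name the bonds.

A: C8-C1 forms. C8-C2 breaks. In the drawings, C1-O6 drops to a single bond and C1-C2 rises to a double bond. C1, C2 and C8 are the three reacting carbons, so the transition state contains a ring of three atoms.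

B: I have four questions. How high is the top of the path? Where in the stretch of bond change does it lie? How are the two bonds to C8 placed there? Do the bonds change in one go or in separate phases?

A: Two conventions come in ahead of any number. On energies, unless something else is named, an energy here is an electronic energy at B3LYP-D3(BJ)/def2-SVP in the gas phase, and a barrier is counted from the minimum at the reactant end of the path. On bonding, the bond orders are of Wiberg's kind, in the IAO basis.

B: Go to the top, then, and look at C8 between its two carbon partners.

A: The calculation gives this for the migrating carbon: 46% into the stretch of the path in which the bonds change, the electronic energy at B3LYP-D3(BJ)/def2-SVP in the gas phase stands at 28.1 kcal/mol above the minimum at the reactant end of the path; C8-C1 is 1.77 Å long (bond order 0.50), C8-C2 is 1.69 Å long (0.61).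

B: Is that point the saddle itself?

A: Yes, the transition state comes at 46% of the stretch of the path in which the bonds change. As for its character, judged by how far the bond changes have come, the transition state is central.

B: State the height as a barrier, and give me a second level beside it.

A: On the path's own footing the calculation gives a 28.1 kcal/mol barrier in electronic energy above the minimum at the reactant end of the path at B3LYP-D3(BJ)/def2-SVP in the gas phase. With the energy recomputed on the same geometry it gives a 31.6 kcal/mol barrier in electronic energy above the minimum at the reactant end of the path at ωB97M-V/def2-TZVP//B3LYP-D3(BJ)/def2-SVP in the gas phase.

B: Now my question on the midpoints of the two bonds to C8.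

A: For the new bond, C8-C1 is half changed at 46% of the stretch of the path in which the bonds change. For the old one, C8-C2 is half changed at 53% of that stretch.

B: And the phases?

A: The calculation finds that along the path the bonds change in one stage.

B: Then move on to the end of the stretch. What I want to see there is what remains between C8 and C2, what C8 and C1 have become, and where the energy stands against the starting minimum.

A: For the end of the migration the calculation gives the following state of the three carbons: 100% into the stretch of the path in which the bonds change, the electronic energy at B3LYP-D3(BJ)/def2-SVP in the gas phase stands at -10.4 kcal/mol above the minimum at the reactant end of the path; C8-C1 is 1.51 Å long (bond order 0.93), C8-C2 is 2.22 Å long (0.05).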